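Question: follow the cycloaddition `CC[C:5]#[N+:4][O-:3].COC(=O)[C:6](Br)=[CH2:2]>>CC[C:5]1=[N:4][O:3][CH2:2][C@:6]1(Br)C(=O)OC` along its reaction path, and state where the transition state lies, how high the barrier is and in what order the two new bonds are made.

The answer starts from the drawn structures. The first reactant, `CC[C:5]#[N+:4][O-:3]`, holds a chain of three reacting atoms. C5 carries an ethyl group and is drawn with a triple bond to N4. N4 has a formal positive charge, and its other neighbour O3 has a formal negative charge and no further substituent. The second reactant, `COC(=O)[C:6](Br)=[CH2:2]`, holds the double bond between C6 and C2. C6 carries a bromine atom and a methyl ester group, while C2 is an unsubstituted methylene end. In the product `CC[C:5]1=[N:4][O:3][CH2:2][C@:6]1(Br)C(=O)OC` a ring of five atoms is drawn, made of C5, N4, O3, C2 and C6.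

Two bonds form: C5-C6 is a new bond at the substituted carbon of the alkene, and O3-C2 is a new bond at the methylene end. As drawn, C5-N4 goes from a triple to a double bond, and C6-C2 drops to a single bond. C6 ends up with four different neighbours and is a stereocentre in the product. At the transition state the reacting atoms form a ring of five atoms, and the ester carbonyl group is s-cis to the reacting C6-C2 double bond.

Three things remain open. How high does the energy stand along the path, and where is its top? How long are the two new bonds at a point on the reactant side and at a point on the product side? Do they change one after the other or as a pair?

Two conventions are needed for the numbers. For the energies, barriers are counted from the complex of the two partners; unless something else is named they are given in electronic energy, in the gas phase, at B3LYP-D3(BJ)/def2-SVP. For the bonds, by bond order is meant the Wiberg bond order in the IAO basis, by charge the IAO charge.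

The place to look on the reactant side is the pair of gaps that close the ring, from C5 to C6 and from O3 to C2. 24% into the stretch of the path in which the bonds change, the electronic energy at B3LYP-D3(BJ)/def2-SVP in the gas phase stands at 12.5 kcal/mol above the complex of the two partners; C5-C6 is 2.41 Å long (bond order 0.13), O3-C2 is 2.24 Å long (0.19).

Where is the top of the path? In the calculation, the transition state lies at 39% of the stretch of the path in which the bonds change. The optimised saddle point stands for a 14.8 kcal/mol barrier in electronic energy above the complex of the two partners at B3LYP-D3(BJ)/def2-SVP in the gas phase. A single-point energy on the same geometry yields a 16.4 kcal/mol barrier in electronic energy above the complex of the two partners at ωB97M-V/def2-TZVP//B3LYP-D3(BJ)/def2-SVP in the gas phase.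

Beyond the top, the same two contacts are the thing to watch, now together with the sign of the energy. 77% into the stretch of the path in which the bonds change, the electronic energy at B3LYP-D3(BJ)/def2-SVP in the gas phase stands at 7.0 kcal/mol below the complex of the two partners; C5-C6 is 1.81 Å long (bond order 0.77), O3-C2 is 1.74 Å long (0.76).

What remains is the order of the two new bonds. On this the computed bond orders are plain: along the path O3-C2 and C5-C6 change together.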